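Take a look at which groups flank the reacting atoms in `C=C1CCC[C@H]2[C@](C)(Cc3cc(CO)[c:7]c(OC[CH:1]=[CH2:8])c3OS(=O)(=O)O)[C@@H](C)CC[C@]12C>>C=C1CCC[C@H]2[C@](C)(Cc3cc(CO)[c:7]4c(c3OS(=O)(=O)O)OC[CH:1][CH2:8]4)[C@@H](C)CC[C@]12C`. You see that C7 is a carbon of the benzene ring with no hydrogen drawn on it, and that it is the radical centre. One ring neighbour of C7 bears the hydroxymethyl group. The other bears the oxygen of the allyl group, and the next ring carbon along carries the sulfate group. What about C1 and C8? They are the two alkene carbons of that allyl group: C1 is the inner one, joined to the methylene on oxygen, and C8 is the terminal methylene.

The step is a closure of a six-membered ring by an aryl radical onto an allyl group.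

Which bonds have to change? C8-C7 forms, and as drawn no bond breaks. C8-C1 becomes single, and in the product C1 is the radical centre.

So what do you ask next? How far apart are C8 and C7 in the transition state, and what has happened to the double bond there? The reactant has C8-C1 measuring 1.32 Å at the reactant end. The saddle point shows C8-C7 at 2.32 Å at the saddle point and a C8-C1 distance of 1.35 Å at the saddle. The optimised product has a C8-C7 length of 1.51 Å at the end of the path and a C8-C1 distance of 1.48 Å in the path's last minimum.

Now for the energies, and here you need the terms of the comparison: gas-phase free energy (1 atm, 298 K, low modes after Grimme) is meant, counted from the reactant-side minimum.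

OrbMol v2 (a neural network potential) produced both energies and geometries.

How high is the climb? The calculation gives a 7.3 kcal/mol barrier. And where does the step finish? It closes with a -37.0 kcal/mol reaction energy, between the path's two minima. The path was followed from a single initial conformer. The potential imitates ωB97M-V/def2-TZVPD.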